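`COC(=O)[C@H]1[C@H](OC)[C@H:8]2[CH:1]=[N:4][C@@H:3]1[N:9]=[N:5]2`

C3 carries two nitrogens, N4 and N9, and it is joined to the ring carbon that bears the ester group. C8 carries N5 and C1, and its other ring neighbour bears the methoxy group. C3 and C8 are linked by three bridges: C1 and N4, N5 and N9, and the pair of carbons with the ester and methoxy groups. The reaction as drawn is `COC(=O)[C@H]1[C@H](OC)[C@H:8]2[CH:1]=[N:4][C@@H:3]1[N:9]=[N:5]2>>COC(=O)[C@H]1[C@H](OC)[CH:8]=[CH:1][N:4]=[CH:3]1.[N:5]#[N:9]`. As drawn, from left to right, this step is a retro-Diels-Alder loss of dinitrogen from the bridged adduct of an azine and an alkene or allene. Two bonds break, C8-N5 and N9-C3. C8-C1 rises to a double bond, N4-C1 drops to a single bond, C3-N4 rises to a double bond, and N5-N9 rises to a triple bond. The six-membered ring `COC(=O)[C@@H]1C=NC=C[C@H]1OC` remains, and N5 and N9 leave as `N#N`.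

From these structures the forecaster reasoned that the two breaking bonds would not be equivalent. It reasoned that N9-C3 should be the weaker bond since C3 bears two nitrogens. The forecaster expected the lone pair on N4 to ease any electron deficiency at C3. It expected N9-C3 to lengthen before C8-N5. The path should then run in one stage through a single transition state. The forecaster reasoned that the strongly energy-releasing loss of dinitrogen should place that transition state early. The forecaster judged that the weak bond at C3 should hold the barrier down, and it judged that stretching two bonds at once should hold it up.

The path can now be followed from the reactant end. The level is B3LYP-D3(BJ)/def2-SVP in the gas phase, the energies are given in electronic energy and a barrier is counted from the minimum at the reactant end of the path, unless something else is named. By bond order is meant the Wiberg bond order in the IAO basis, by charge the IAO charge. Near the reactant end, the bonds to look at are C8-N5 and N9-C3: once 1% of the stretch of the path in which the bonds change lies behind, the electronic energy at B3LYP-D3(BJ)/def2-SVP in the gas phase has come to 1.4 kcal/mol above the minimum at the reactant end of the path; C8-N5 measures 1.58 Å (bond order 0.87), N9-C3 measures 1.56 Å (0.88).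

Where on the path does the transition state lie? The transition state is reached at 26% of the stretch of the path in which the bonds change. The calculation gives a barrier of 10.3 kcal/mol in electronic energy above the minimum at the reactant end of the path at ωB97M-V/def2-TZVP//B3LYP-D3(BJ)/def2-SVP in the gas phase. The path's own profile has a barrier of 6.9 kcal/mol in electronic energy above the minimum at the reactant end of the path at B3LYP-D3(BJ)/def2-SVP in the gas phase. The blind forecast of 24.0 kcal/mol for the barrier in electronic energy above the minimum at the reactant end of the path at B3LYP-D3(BJ)/def2-SVP in the gas phase proved 17.1 kcal/mol too high. The blind forecast that the transition state would be early holds: judged by how far the bond changes have come at the transition state, 38% on average (under 40% early, over 60% late), the transition state is early; the per cent of the stretch says where it lies on the way, which is another measure.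

At the saddle point, C8-N5 and N9-C3 are about equally far along at the transition state. C8-N5 has made half of its change by 32% of the stretch of the path in which the bonds change. N9-C3 has made half of its change by 35% of that stretch. On the sequence of the two breaking bonds, the blind forecast that N9-C3 would change before C8-N5 along the path stays open: the calculation does not settle it. As for the shape of the path, the forecast that the path would run in one stage holds: along the path the bonds change in one stage.

Now to C8-N5 and N9-C3 once more: once 98% of the stretch of the path in which the bonds change lies behind, the electronic energy at B3LYP-D3(BJ)/def2-SVP in the gas phase has come to 21.5 kcal/mol below the minimum at the reactant end of the path; C8-N5 measures 2.57 Å (bond order 0.05), N9-C3 measures 2.48 Å (0.05). The path goes on beyond the point at 98% of that stretch: the energy there is still 10.9 kcal/mol above the minimum at the product end of the path. The step as a whole has a reaction energy of -32.4 kcal/mol in electronic energy between the minima at the two ends of the path at B3LYP-D3(BJ)/def2-SVP in the gas phase.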